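In the reactant `C/N=C(\N)[CH:9]=[O:8]` the reacting atoms are those of a formyl group: C9 carries the hydrogen H9 and is drawn with a double bond to O8. The only other neighbour of C9 is the central carbon of an amidine unit, which bears an amino group and an imine nitrogen with a methyl group. The product `C/N=C(\N)[C-:9]=[OH+:8]` keeps this unit as drawn. The former H9 now sits on O8, which is drawn with a positive formal charge, and C9 is drawn with a negative one. Between the two structures C9-H9 breaks and O8-H9 forms, and the three reacting atoms make up a ring of three atoms at the transition state.

The forecaster reasoned that the hydrogen would have to reach an oxygen lone pair at a very acute angle, so that a very large energy cost should be expected. The forecaster thought that the amidine neighbour would stabilise the carbene carbon by exchanging electron density with it. It reasoned that this should bring the barrier down somewhat from that of a simple aldehyde, and that a pure functional with a small basis should take off a further amount. For the geometry the forecaster expected a product-like saddle point with both bonds to H9 stretched. The forecaster inferred bond orders from these stretches and judged the margin small, but it reasoned that O8-H9 should be the further along of the two.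

Bond orders (Wiberg, IAO basis) and IAO charges are ours, at B3LYP-D3(BJ)/def2-SVP on the geometries of the data set of Grambow, Pattanaik and Green, as is any energy named at that level. The saddle point and the energies at B97-D3/def2-mSVP are that set's own: electronic energies in the gas phase, each side as the set optimised it. The set checked that the motion of the imaginary mode fits the bonds that change, and it reports no path followed down from the saddle point.

How long are the two bonds to H9 in the three-membered ring? The optimised saddle point has O8-H9 at 1.17 Å and C9-H9 at 1.28 Å at the transition state. For reference, the calculation finds a C9-H9 distance of 1.11 Å in the reactant and an O8-H9 distance of 0.98 Å in the product. On the forming bond: the blind forecast of 1.19 Å for O8-H9 at the transition state came out 0.02 Å too long, which counts as a hit. The forecast of 1.28 Å for C9-H9 came out exactly right, which counts as a hit. How far has each bond come in bond order? The Wiberg analysis shows O8-H9 with a bond order of 0.39 and C9-H9 with a bond order of 0.45. Expressed as shares, O8-H9 stands at 43% of its change in bond order, and C9-H9 stands at 50% of its change in bond order. As to the comparison of the two: the blind forecast that O8-H9 would be further along than C9-H9 at the transition state has the bond-order shares leaning against it: they put C9-H9 ahead, though it does not lead by enough on every measure for a firm call. In position between the two sides, the saddle point is central.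

How high is the climb? The data set's energies give a barrier of 89.0 kcal/mol above the reactant. Regarding this height, the blind forecast of 74.0 kcal/mol for the barrier came out 15.0 kcal/mol too low. The two sides differ by a reaction energy that comes to 62.4 kcal/mol. For the back reaction this leaves a reverse barrier above the product that comes to 26.6 kcal/mol.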